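`COC(=O)[C:2]1([C:1](=O)[N:5]=[N+:3]=[N-:4])CCC1`

Two groups share one ring carbon here: C2 carries a methyl ester and an acyl azide, the azide joined through its carbonyl carbon C1. The step on the page is `COC(=O)[C:2]1([C:1](=O)[N:5]=[N+:3]=[N-:4])CCC1>>COC(=O)[C:2]1([N:5]=[C:1]=O)CCC1.[N:3]#[N:4]`. As drawn, from left to right, this step is a Curtius rearrangement. On the left stands one molecule, `COC(=O)[C:2]1([C:1](=O)[N:5]=[N+:3]=[N-:4])CCC1`, built on a ring of four carbons. The azide chain runs from C1 through N5 and N3 to N4, with a formal plus charge on N3 and a formal minus charge on N4. C1 also holds a carbonyl oxygen. On the right stand two molecules. The first, `COC(=O)[C:2]1([N:5]=[C:1]=O)CCC1`, is an isocyanate, with the nitrogen N5 bound directly to the ring at C2. The second, `[N:3]#[N:4]`, is dinitrogen, made of N3 and N4 alone. The new bond on the product side is C2-N5. Gone are C2-C1, which tied the carbonyl carbon to the ring, and N5-N3, which tied the dinitrogen unit to the rest of the molecule. C1-N5, a single bond on the left, rises to a double bond. N3-N4, drawn double in the azide, is a triple bond on the right. C1 ends with two neighbours, N5 and its oxygen; N5 ends with two, C2 and C1.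

A reaction energy is the difference between the separate, relaxed molecules of the two sides; the geometries come from B3LYP-D3(BJ)/def2-SVP and stay the same at both levels; the energies are electronic, in the gas phase. This step's reaction energy reads -45.0 kcal/mol at B3LYP-D3(BJ)/def2-SVP and -54.1 kcal/mol at ωB97M-V/def2-TZVP; that is a shift of -9.1 kcal/mol. In this class, with 224 steps counted, the median shift is -9.1 kcal/mol and eight of ten fall between -9.6 kcal/mol and -8.6 kcal/mol; among those counted, this step lies inside that span. For a further step of this class, the estimate of the reaction energy at ωB97M-V/def2-TZVP is the value at B3LYP-D3(BJ)/def2-SVP less 9.1 kcal/mol, with a margin of 0.5 kcal/mol, that span's farthest reach from its median; what the margin covers is the shift's spread among the counted steps, not the error of either level. On this step -45.0 kcal/mol less 9.1 kcal/mol gives -54.1 kcal/mol, which is the value computed at ωB97M-V/def2-TZVP to the tenth.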